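`CS/[CH:6]=[CH:8]/[C:3](C)=[CH2:2].C[C:7]#[C:9]C#N>>CS[C@@H:6]1[CH:8]=[C:3](C)[CH2:2][C:9](C#N)=[C:7]1C`

`C[C:3](=[CH2:2])/[CH:8]=[CH:6]/Cl.C[C:7]#[C:9]C#N>>C[C:3]1=[CH:8][C@@H:6](Cl)[C:7](C)=[C:9](C#N)[CH2:2]1`

Each of the two reactions drawn here, read from left to right, is a Diels-Alder reaction with an alkyne as the dienophile.

The single change between the two structures is the group on C6: a methylthio group in the methylthio member, a chloro group in the chloro member. Each member pairs a diene with the same alkyne. The diene is the four-carbon chain C2, C3, C8, C6, with double bonds C2-C3 and C8-C6, a terminal methylene at C2, a methyl group on C3 and the varied group on C6. The alkyne has the triple bond C9-C7, with a cyano group on C9 and a methyl group on C7. In both members two bonds form, C2-C9 and C6-C7, and no bond breaks. C2-C3 drops to a single bond, C8-C6 drops to a single bond, C3-C8 rises to a double bond, and the triple bond C9-C7 becomes a double bond. The varied group stands directly on a reacting atom: C6 gains the new bond to C7 and keeps the group. Each product is a six-membered ring of C2, C3, C8, C6, C7 and C9, with ring double bonds C3-C8 and C9-C7. It carries methyl groups on C3 and C7, the cyano group on C9, and the methylthio or chloro group on the stereocentre C6.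

The two barriers have the same kind of zero: the separated molecules; the energies at both levels rest on the geometries optimised at B3LYP-D3(BJ)/def2-SVP; no lower barrier is named where the two lie within 1.0 kcal/mol; all barriers here are electronic energies in the gas phase. The methylthio member comes to a barrier of 16.2 kcal/mol at B3LYP-D3(BJ)/def2-SVP, the chloro member to one of 17.4 kcal/mol; the gap is 1.2 kcal/mol, and the lower barrier is the methylthio member's. At ωB97M-V/def2-TZVP, the methylthio member has a barrier of 22.2 kcal/mol and the chloro member one of 23.2 kcal/mol; at 1.0 kcal/mol apart the two are too close to call. Going from B3LYP-D3(BJ)/def2-SVP to ωB97M-V/def2-TZVP, the barrier of the methylthio member moves by +6.0 kcal/mol, that of the chloro member by +5.8 kcal/mol; taken as the chloro member's barrier less the methylthio member's, the gap is +1.2 kcal/mol at B3LYP-D3(BJ)/def2-SVP and +1.0 kcal/mol at ωB97M-V/def2-TZVP, a move of 0.2 kcal/mol. Among 215 counted pairs that 239 reactions of the class form, the sizes of the moves have these medians: 5.9 kcal/mol for a barrier, 0.5 kcal/mol for a gap; for eight of ten gaps the move is 1.0 kcal/mol or less; taken over the 138 pairs whose gap is called at B3LYP-D3(BJ)/def2-SVP: the same order at ωB97M-V/def2-TZVP in 113, the other order in 1, too close to call in 24; the class's count takes in this pair too. With a further pair of the class in view, take the gap at B3LYP-D3(BJ)/def2-SVP as the estimate of the gap at ωB97M-V/def2-TZVP, usually to within 1.0 kcal/mol; a single barrier is another matter: its median move, 5.9 kcal/mol, is at least twice the gap's, 0.5 kcal/mol; what is counted is what the change of level does to a pair's gap, not the error of either level. For this pair the gap's move is 0.2 kcal/mol: within the 1.0 kcal/mol that covers eight cases of ten; the pair's order, called at B3LYP-D3(BJ)/def2-SVP, comes too close to call at ωB97M-V/def2-TZVP.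

How often such an estimate holds was counted on some computed cases of the class; for further cases it may hold less often.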